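The forecaster had the drawn structures, the list of bonds that change, and nothing from the calculation. The two reactants are carbon monoxide, `[C-:3]#[O+:5]`, and the amidine `C/N=[CH:4]\[N:2](C)O`. The product is a single molecule, `C/N=[CH:4]\[C:3](=[O:5])[N:2](C)O`. Set side by side, the drawings show what has to happen. In the reactant N2 carries a methyl group and a hydroxyl group and is bonded to C4, the carbon that also holds the double bond to the other nitrogen. In the product C3 sits between them, bonded to N2 on one side and to C4 on the other, with O5 as the carbonyl oxygen. N2-C3 forms, C3-C4 forms, and N2-C4 breaks. The reacting atoms N2, C3 and C4 make a ring of three atoms at the transition state.

From this the forecaster reasoned toward the geometry. It mistook the lone pair on N2 for the best donor in the amidine, which is really the lone pair on the imine nitrogen, though it allowed that the hydroxyl group would make the pair on N2 somewhat less available. The forecaster expected N2 to sit closest to C3 at the transition state, so that N2-C3 would be markedly shorter than C3-C4. In the forecaster's view C4 was the electrophilic site. The contact of C3 with it was expected to be the longer one, since C3 would have to donate toward C4 while N2-C4 loosened.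

On the barrier, the forecaster argued that putting carbon monoxide into an ordinary single bond with no metal to help should be hard. It reasoned that the triple bond would have to be partly disrupted and a single bond broken in one tight three-membered arrangement. The forecaster thought that the lone pair on N2 was partly tied up in conjugation with the imine. It expected N2, which it took for the nucleophilic nitrogen, and the polarised imine carbon to give only some relief. The forecaster also expected energy to be released, since a strong amide carbonyl would be created, and it reasoned that this would keep the transition state out of the very late region and make it central.

The energies are electronic energies at B3LYP-D3/TZVP in the gas phase, each side as the set optimised it, each molecule on its own: the energies and the saddle point come from the RGD1 data set, which assigned the saddle point to this reaction with a trained classifier and reports no path followed from it at a DFT level. Ours are the bond orders (Wiberg, IAO basis) and the IAO charges, at B3LYP-D3(BJ)/def2-SVP on the set's geometries.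

Look at the three-membered ring at the saddle point, beginning with the carbon-carbon contact. The optimised structure has C3-C4 measuring 1.95 Å at the transition state. For this contact, the forecast of 2.05 Å for C3-C4 was 0.10 Å too long, which counts as a hit. The bond from nitrogen to the incoming carbon comes next, with N2-C3 measuring 1.54 Å. The forecast of 1.75 Å for N2-C3 was 0.21 Å too long. The third side of the ring is the bond being given up, and the calculation finds N2-C4 measuring 1.84 Å.

The bond orders describe the same picture in another currency: the bond order of N2-C3 at the transition state, 0.87, is larger than that of C3-C4, 0.42. The breaking bond shows a bond order of 0.48 for N2-C4 at the transition state, and the carbonyl in the making shows a bond order of 1.83 for C3-O5. Expressed as shares of each bond's change, C3-C4 has made 45% of its change in bond order, and N2-C3 has made 69% of its change in bond order. For the old bond, N2-C4 has made 57% of its change in bond order. On average the three forming and breaking bonds stand at 57% of their change in bond order. As to where that places the saddle point: the blind forecast that the transition state would be central holds: the saddle point is central.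

Now the energies. Comparing product with reactants, the calculation gives a reaction energy of -15.1 kcal/mol. The way back, pulling carbon monoxide out of the amide again, has a reverse barrier of 68.9 kcal/mol above the product. In the forward direction the insertion faces a barrier of 53.8 kcal/mol above the separate reactants. On this height, the blind forecast of 48.0 kcal/mol for the barrier was 5.8 kcal/mol too low.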